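Two reactions to keep side by side: the tert-butyl member, `CC(C)(C)[N+:9]([B-:7](Cl)(Cl)[CH2:8][CH:3]=[CH2:1])=[CH2:6]>>CC(C)(C)[N:9]([B:7](Cl)Cl)[CH2:6][CH2:1][CH:3]=[CH2:8]`, and the 1,3-dioxolan-2-yl member, `Cl[B-:7](Cl)([CH2:8][CH:3]=[CH2:1])[N+:9](C1OCCO1)=[CH2:6]>>Cl[B:7](Cl)[N:9](C1OCCO1)[CH2:6][CH2:1][CH:3]=[CH2:8]`.

One class holds both reactions shown: taken from left to right as drawn, either one is a transfer of the allyl group from boron to the imine carbon within the adduct of an allylborane with an imine, over a ring of six, giving an aminoborane.

One thing differs between the two drawings: the group on N9, a tert-butyl group in the tert-butyl member and a 1,3-dioxolan-2-yl group in the 1,3-dioxolan-2-yl member. On the left-hand side of each reaction stands the adduct: N9 carries a formal plus charge and a double bond to the methylene carbon C6, and B7 carries a formal minus charge, two chlorines, N9 and the allyl group, attached through C8, with its double bond between C3 and C1. On the right-hand side stands the aminoborane, with neither formal charge and with B7 three-coordinate. The right-hand side has a new bond, C1-C6, and C8-B7 is lost. C3-C8 rises to a double bond, C1-C3 drops to a single bond, and N9-C6 drops to a single bond. N9 now bears a chain of four carbons, C6, C1, C3 and C8, ending in a terminal double bond. The changed group sits directly on N9 on both sides, so on an atom whose bonds change, and next to B7 and C6. The tert-butyl group is joined to N9 through its central carbon, the 1,3-dioxolan-2-yl group through the ring carbon between its two oxygens.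

Both reaction energies are defined alike: the difference between the reactant and the product, each at its lowest located minimum, with the left-hand side subtracted; only the medium changes; the reaction energies stay electronic and at B3LYP-D3(BJ)/def2-SVP; the structures of reactants and products were optimised once, in the gas phase, and both media use them; which member has the lower, that is the more negative, reaction energy is said only for differences above 1.0 kcal/mol.

For the reaction energy in the gas phase the calculation returns -17.8 kcal/mol for the tert-butyl member and -23.7 kcal/mol for the 1,3-dioxolan-2-yl member; the two differ by 5.9 kcal/mol, with the 1,3-dioxolan-2-yl member the lower.

In a conductor-like polarizable continuum model of acetonitrile the reaction energy of the tert-butyl member is -12.7 kcal/mol and that of the 1,3-dioxolan-2-yl member -18.6 kcal/mol; the 1,3-dioxolan-2-yl member's reaction energy is the lower of the two, by 5.9 kcal/mol.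

The 1,3-dioxolan-2-yl member's reaction energy less the tert-butyl member's equals the energy of an exchange on paper, in which the 1,3-dioxolan-2-yl member's reaction runs forwards and the tert-butyl member's backwards.

On going from the gas phase to the conductor-like model of acetonitrile the reaction energy of the tert-butyl member shifts by +5.1 kcal/mol, the one of the 1,3-dioxolan-2-yl member by +5.1 kcal/mol: the difference stays at -5.9 kcal/mol, the same to the tenth.

From 134 reactions of this class 182 pairs were formed and counted: a reaction energy shifts by 5.5 kcal/mol in the median, a difference by 0.6 kcal/mol (sizes only); eight in ten differences change by 1.2 kcal/mol at most; 102 pairs can be ranked in the gas phase, and in the conductor-like model of acetonitrile the ranking is unchanged in 86, reversed in none and lost, as too close, in 16; the pairs counted for the class include this pair.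

For a pair of the class that was not counted, the difference in the gas phase serves as the estimate in the conductor-like model of acetonitrile, to within 1.2 kcal/mol eight times out of ten; in 86 of the 102 ranked pairs the lower member stays the same; a difference changes by 0.6 kcal/mol in the median, a reaction energy on its own shifts by 5.5 kcal/mol: at least twice as much; agreement between the two settings is counted; the accuracy of the continuum model is a separate matter.

In this pair the difference is the same to the tenth at both settings, within the rule's 1.2 kcal/mol; and the 1,3-dioxolan-2-yl member keeps the lower reaction energy from the gas phase to the conductor-like model of acetonitrile.

How often such an estimate holds was counted on some computed cases of the class; for further cases it may hold less often.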